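On seeing `C/[N:5]=[C:2](\C)[CH2:6][C:9](C)=O` beside `C[N:5]([C:9](C)=O)[C:2](C)=[CH2:6]`, the forecaster thought of an acetyl group that wanders from carbon to nitrogen within one molecule. The drawn structures allow that reading. C9 carries the carbonyl oxygen and a methyl group, and it is bonded to the methylene carbon C6 in the reactant and to N5 in the product. C9-N5 forms and C6-C9 breaks. C6-C2 rises to a double bond, and C2-N5 drops to a single bond. The reacting atoms N5, C2, C6 and C9 close a ring of four atoms at the transition state.

What did the forecaster make of this? The forecaster pictured the lone pair on N5 reaching for C9 while the acetyl group leaves C6. It reasoned that the carbonyl group should make C9 open to that attack. It thought that the same carbonyl group would also help to carry negative charge growing on C6, which is probably mistaken, since that group is leaving C6 and it is the imine that stays attached to stabilise the charge. For the height of the climb, the forecaster argued that the small ring would cost energy and that the imine would have to twist to bring its lone pair to C9. It expected the gain of an amide linkage to pull the other way, so that the barrier should stay within reach. For the geometry, the forecaster reasoned that both partial bonds would be stretched to a like degree. It expected the breaking bond to be the longer of the two because a bond from carbon to nitrogen should be shorter than one from carbon to carbon. The forecaster judged that the transition state would be central.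

What has to be known first is where the atoms stand at the saddle point. The starting value for the breaking bond is C6-C9 at 1.53 Å at the reactant end of the path, and the optimised saddle point has C6-C9 at 2.06 Å at the transition state. On this distance, the forecast of 2.00 Å for C6-C9 came out 0.06 Å too short, which counts as a hit. How close has nitrogen come? The same structure shows C9-N5 at 1.61 Å, to be set against C9-N5 at 1.39 Å at the product end of the path. The blind forecast of 1.85 Å for C9-N5 at the transition state came out 0.24 Å too long.

Distances alone do not say how much bonding is there, and a convention is needed before that question can be put: the charges are IAO charges and the bond orders are of Wiberg's kind, in the IAO basis, at B3LYP-D3(BJ)/def2-SVP. In the ring the calculation finds C9-N5 with a bond order of 0.71 at the transition state and C6-C9 with a bond order of 0.47. The two bonds that only change their order stand as C6-C2 with a bond order of 1.18 and C2-N5 with a bond order of 1.57. How far along the way is that? Counted against both ends of the path, C9-N5 has made 60% of its change in bond order, and C6-C9 has made 52% of its change in bond order. For the pair, the two forming and breaking bonds have made 56% of their change in bond order on average. As to where the saddle point lies on the path, the blind forecast that the transition state would be central holds: the transition state is central.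

Where does the charge go in the meantime? On the methylene carbon there is -0.31 e on C6 at the reactant end of the path and -0.48 e on C6 at the transition state. Nitrogen carries -0.29 e on N5 at the reactant end of the path and -0.12 e on N5 at the transition state. The carbonyl carbon has 0.41 e on C9 at the reactant end of the path and 0.41 e on C9 at the transition state.

Only the energies remain, and they need their own convention: energies are given in electronic energy at M06-2X/def2-TZVP//B3LYP-D3(BJ)/def2-SVP in the gas phase, unless something else is named, and a barrier is counted from the minimum at the reactant end of the path. What does the whole step yield? Between its two ends the path has a reaction energy of -7.9 kcal/mol in electronic energy between the minima at the two ends of the path at M06-2X/def2-TZVP//B3LYP-D3(BJ)/def2-SVP in the gas phase. How much does the height depend on the method? One answer is a 45.0 kcal/mol barrier in electronic energy above the minimum at the reactant end of the path at B3LYP-D3(BJ)/def2-SVP in the gas phase. Another functional on the same geometries leads to a 47.6 kcal/mol barrier in electronic energy above the minimum at the reactant end of the path at ωB97M-V/def2-TZVP//B3LYP-D3(BJ)/def2-SVP in the gas phase. The third functional arrives at a 47.7 kcal/mol barrier in electronic energy above the minimum at the reactant end of the path at M06-2X/def2-TZVP//B3LYP-D3(BJ)/def2-SVP in the gas phase. Here the blind forecast of 36.0 kcal/mol for the barrier in electronic energy above the minimum at the reactant end of the path at M06-2X/def2-TZVP//B3LYP-D3(BJ)/def2-SVP in the gas phase came out 11.7 kcal/mol too low.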